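Which bonds have to be made and broken in `CC[CH:1]=[C:7]=O.CC(C)[CH:4]=[C:2]=O>>CC[C@H:1]1[C:7](=O)[C@H:4](C(C)C)[C:2]1=O`, and what stands at the reacting atoms?

The step drawn here, read from left to right, is a [2+2] cycloaddition of two ketenes to a cyclobutane-1,3-dione.

C1-C2 forms and C7-C4 forms, and each of these new bonds links one ketene to the other. C1-C7 drops to a single bond, and C4-C2 drops to a single bond. One reactant, `CC[CH:1]=[C:7]=O`, is a ketene in which C1 bears an ethyl group and one hydrogen, while C7 is the carbon double-bonded to oxygen. The other reactant, `CC(C)[CH:4]=[C:2]=O`, is also a ketene: here C4 bears an isopropyl group and one hydrogen, and C2 is the carbon double-bonded to oxygen. Each new bond therefore joins the alkyl-bearing carbon of one molecule to the oxygen-bearing carbon of the other. The product, `CC[C@H:1]1[C:7](=O)[C@H:4](C(C)C)[C:2]1=O`, is one molecule built on a four-membered ring of carbon atoms, with the sequence C1, C7, C4, C2. C7 and C2 are its two carbonyl carbons and stand opposite each other across the ring, and C1 and C4 are the opposite pair that carry the ethyl and isopropyl groups. C1 and C4 are each drawn as a stereocentre with its configuration specified.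

For both reaction energies the reactant side's energy is taken off the product side's: a difference between the separate, relaxed molecules of the two sides; everything here is at B3LYP-D3(BJ)/def2-SVP in the gas phase, the geometries and harmonic frequencies too; the class is one in which two molecules become one. This step's reaction energy is -31.5 kcal/mol in electronic energy and -27.8 kcal/mol with zero-point energy: a correction of +3.7 kcal/mol. Every vibration keeps some energy even at absolute zero, its zero-point energy; two molecules end as one, so free motion has turned into further vibrations, and the product side holds more zero-point energy. Class aside, over 22,029 computed steps in which two molecules become one, none larger than 28 non-hydrogen atoms, the corrections centre on a median of +4.5 kcal/mol, with four in five between +3.4 kcal/mol and +5.6 kcal/mol; where no class is known, add 4.5 kcal/mol to the electronic reaction energy and keep a margin of 1.1 kcal/mol. That margin comes from the classes counted, most of them cycloadditions, and holds less often outside them. Counting this class alone, 52 steps give a median correction of +3.4 kcal/mol, four in five between +3.2 kcal/mol and +3.7 kcal/mol; this step's own correction lies at the upper end of that range. The reaction energy with zero-point energy of a further step of this class is estimated by its electronic reaction energy plus 3.4 kcal/mol, the margin being 0.3 kcal/mol, as far as that range reaches from the median; what the margin covers is the correction's spread, not the error of a reaction energy. Here the rule by the count of molecules yields -27.0 kcal/mol and the calculation -27.8 kcal/mol: a gap of 0.8 kcal/mol, inside that rule's margin of 1.1 kcal/mol. With the class known, -31.5 kcal/mol plus 3.4 kcal/mol comes to -28.1 kcal/mol, which leaves 0.3 kcal/mol to the computed -27.8 kcal/mol, inside the class's margin of 0.3 kcal/mol; the nearer estimate is the class's.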